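Bonds to account for in `C[C:7]([CH3:4])=[C:2](C)[N-:1][N+:9]#[C:3]c1ccc([N+](=O)[O-])cc1>>C[C:7](=[CH2:4])/[C:2](C)=[N:1]\[N:9]=[CH:3]\c1ccc([N+](=O)[O-])cc1`: H4-C3 is new and H4-C4 is gone. As drawn, from left to right, this step is a [1,6] shift of hydrogen from a methyl group, cis to the dipole on the far carbon of the vinyl group, to the nitrile carbon of an N-vinyl nitrile imine, giving an azine. This shift is one of two rival steps of this nitrile imine, and this calculation does not show it to beat the other, ring closure to a 4H-pyrazole.

Reactant side, for my own reference. The nitrile imine unit runs N1, N9, C3, with N1 bonded to C2. N1 carries the formal negative charge, N9 carries the formal positive one, and N9-C3 is drawn as a triple bond. C3 carries a para-nitrophenyl ring and no hydrogen. C2 carries a methyl group and is double-bonded to C7. C7 carries two methyl groups: C4 is the carbon of one of them, and H4 is one of its three hydrogens.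

Product side: the azine. H4 passes from C4 to C3. That leaves C4 as a terminal methylene carbon with two hydrogens. C3 now has three partners: the former H4, the aryl ring and N9. C4-C7 rises to a double bond. C7-C2 drops to a single bond. C2-N1 rises to a double bond. N9-C3 is drawn as a double bond here. Neither N1 nor N9 has a formal charge on this side. C7 now carries one methyl group, the methylene carbon C4 and C2, while C2 still has its methyl group. Reading along the six atoms C4, C7, C2, N1, N9, C3, the drawing has three double bonds alternating with single bonds. C4 and C3 are the two ends of that chain, the atoms that H4 leaves and reaches.

Reaction energies are differences between the reactant and the product, each at its lowest located minimum; one set of geometries, optimised at B3LYP-D3(BJ)/def2-SVP, serves both levels; the comparison is of electronic energies in the gas phase. This step's reaction energy reads -24.4 kcal/mol at M06-2X/def2-TZVP and -29.9 kcal/mol at ωB97M-V/def2-TZVP: the reaction energy shifts by -5.5 kcal/mol. For this class (99 counted steps), the shift has a median of -3.7 kcal/mol, eight of ten from -5.1 kcal/mol to -2.9 kcal/mol; this step is among those counted and lies under that span. On a further step of the class, the class's rule gives that step's reaction energy at ωB97M-V/def2-TZVP as the one at M06-2X/def2-TZVP less 3.7 kcal/mol, give or take 1.4 kcal/mol (how far that span reaches from its median); that margin is on the change of level alone. Applied to this step, the rule turns -24.4 kcal/mol into -28.1 kcal/mol (less 3.7 kcal/mol), against -29.9 kcal/mol at ωB97M-V/def2-TZVP, a gap of 1.8 kcal/mol, outside the margin; without the median shift the two values lie 5.5 kcal/mol apart.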